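The structure `c1cc(-n2n[cH:1][c:2]3[c:10](-[c:8]4[cH:7]ncn5cc[cH:4][c:9]45)[cH:5]cnc23)ccc1F` begins at a para-fluorophenyl group, whose ipso carbon is bonded to a nitrogen of a five-membered ring holding two adjacent nitrogens. The source of the energies and structures is OrbMol v2 (a neural network potential). That five-membered ring is fused to a six-membered ring with one nitrogen, and the pair shares C2 and the carbon bonded to the fluorophenyl-bearing nitrogen. Moving round the six-membered ring from C2 leads to C10, which carries the second ring system through C8. This second system joins a six-membered ring with two nitrogens to a five-membered ring, and a nitrogen and C9 form the shared edge. H1 and H4 sit one bond beyond the junction atoms, on carbons of the two five-membered rings. The bond C10-C8 is the only link between the two ring systems, and it is the moving part. The step is the passage of two linked aromatic rings through one plane. Around C10-C8, C2 belongs to a fused ring, C5 bears a hydrogen, C9 belongs to a fused ring and C7 bears a hydrogen. Going through the plane brings C2 past C7 and C5 past C9. A second flat form, C2 beside C9, was left out. The drawing leaves several questions open. How far does one ring system stand out of the other's plane at each point? Which hydrogens come nearest as the two systems pass, and does the linking bond change? What does the passage cost, and does the finish differ in energy from the start? At the outset the twist of one ring against the other is about 45°, at the top 0°, at the finish about 45°. At the top the torsion C2-C10-C8-C9 comes to 180°. C10-C8 keeps the value 1.48 Å from start to end. The angle C5-C10-C8 passes from 122° at the outset to 121° at the top and to 122° at the finish. Where C2 passes C7, H1···H7 closes to 1.80 Å at the top. Where C5 passes C9, the nearest approach is H5···H4 at 1.76 Å. The zero is the starting minimum, with gas-phase electronic energy, unless said otherwise. The path crosses a saddle point 6.5 kcal/mol above the start in electronic energy and carries a free energy barrier of 7.3 kcal/mol at 298 K (Grimme's treatment of low modes). The path started from one starting conformer. The end lies at 0.0 kcal/mol in electronic energy against the start, which counts as level. In free energy at 298 K the end lies at 0.0 kcal/mol against the start. The potential approximates ωB97M-V in def2-TZVPD.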